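Let us put the first lactone on the board and read it: `C[C:9]1(C)[C:1](=O)[O:4][C@@H:5]1c1ccoc1`. The ring has four members, and one of them is an oxygen. C9 carries two methyl groups, C1 is the carbonyl carbon, O4 is the ring oxygen, and C5 carries one hydrogen and the 3-furyl group. The second lactone, `C[C:9]1(C)[C:1](=O)[O:4][C@@H:5]1C1OCCO1`, is drawn the same way, with the 1,3-dioxolan-2-yl group on C5 in place of the 3-furyl group. That is the one change, and it sits directly on C5, an atom that loses a bond. Here is the whole step for the first member: `C[C:9]1(C)[C:1](=O)[O:4][C@@H:5]1c1ccoc1>>C[C:9](C)=[CH:5]c1ccoc1.O=[C:1]=[O:4]`. Two bonds break, C9-C1 and C5-O4. C9-C5 rises to a double bond in the alkene, and O4-C1 rises to a double bond in carbon dioxide. One ring gives two molecules: an alkene that carries the varied group, and carbon dioxide.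

What should the group on C5 do to the barrier? Before any numbers, we have a blind forecast to hear. The forecaster reasoned that C5-O4 would break ahead of C9-C1. It reasoned that the transition state would carry positive charge on C5. It argued that the group on C5 would then set the barrier. The 3-furyl group should pass that charge into its ring and should conjugate with the forming double bond. The 1,3-dioxolan-2-yl group should offer no such conjugation, and its two oxygens should draw electrons away from C5. The forecaster expected the 3-furyl member to have the lower barrier, and it guessed a gap of a definite size.

Barriers are counted from the reactant at its lowest located minimum; unless something else is named they are given in electronic energy, in the gas phase, at ωB97M-V/def2-TZVP//B3LYP-D3(BJ)/def2-SVP. The blind forecast that the 3-furyl member would have the lower barrier holds: the barrier in electronic energy above the reactant at its lowest located minimum at ωB97M-V/def2-TZVP//B3LYP-D3(BJ)/def2-SVP in the gas phase for the 3-furyl member, 39.4 kcal/mol, is lower than that for the 1,3-dioxolan-2-yl member, 44.0 kcal/mol. As for the size of that difference, the blind forecast of 5.0 kcal/mol for the gap by which the 3-furyl member would lie below the other, both barriers taken in electronic energy above the reactant at its lowest located minimum at ωB97M-V/def2-TZVP//B3LYP-D3(BJ)/def2-SVP in the gas phase, came out 0.4 kcal/mol too large, which counts as a hit.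

In the calculation, the barrier in electronic energy above the reactant at its lowest located minimum at ωB97M-V/def2-TZVP//B3LYP-D3(BJ)/def2-SVP in the gas phase of the 1,3-dioxolan-2-yl member lies 4.6 kcal/mol above that of the 3-furyl member. We can set a second pair of barriers beside these: the barrier in electronic energy above the reactant at its lowest located minimum at B3LYP-D3(BJ)/def2-SVP in the gas phase for the 3-furyl member, 32.6 kcal/mol, is lower than that for the 1,3-dioxolan-2-yl member, 38.9 kcal/mol. For where each step ends, the reaction energy in electronic energy between the separate, relaxed molecules of the two sides at ωB97M-V/def2-TZVP//B3LYP-D3(BJ)/def2-SVP in the gas phase for the 1,3-dioxolan-2-yl member, -7.2 kcal/mol, is higher than that for the 3-furyl member, -9.3 kcal/mol.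

Now we walk through each transition state, one bond at a time. The bond orders are of Wiberg's kind, in the IAO basis and the charges are IAO charges, at B3LYP-D3(BJ)/def2-SVP. We start on the carbon that carries the group, with C5-O4. At the transition state of the 3-furyl member, C5-O4 is further along than C9-C1, and at the transition state of the 1,3-dioxolan-2-yl member, C5-O4 is further along than C9-C1. Next we compare the two members atom by atom. The two members are about the same in the share of its change in bond order that C5-O4 has made, the charge on C9, the charge on C5 and the charge on O4, all at the transition state. Let us look across the ring to the carbon that ends up in carbon dioxide. At this atom, the charge on C1 at the transition state of the 1,3-dioxolan-2-yl member, 0.58 e, is more positive than that at the transition state of the 3-furyl member, 0.55 e. The next bond to ask about is C9-C1, which ties that carbon to the rest of the molecule. For this bond, the share of its change in bond order that C9-C1 has made at the transition state of the 1,3-dioxolan-2-yl member, 42%, is larger than that at the transition state of the 3-furyl member, 32%.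

Does the share of its change that C9-C1 has made go along with the barrier?

In this pair the lower barrier in electronic energy above the reactant at its lowest located minimum at ωB97M-V/def2-TZVP//B3LYP-D3(BJ)/def2-SVP in the gas phase goes with the smaller share of its change in bond order that C9-C1 has made at the transition state.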